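Which groups sit on the reacting atoms of `[Cl:1][C:2][Cl:8].N#CC[C:6]#[CH:9]>>N#CC[C:6]1=[CH:9][C@@:2]1([Cl:1])[Cl:8]`?

As drawn, from left to right, this step is an addition of a singlet carbene to an alkyne (a cyclopropene forms).

What does each side hold? The left side holds two molecules. The carbene `[Cl:1][C:2][Cl:8]` is C2 bearing two chlorine atoms, Cl1 and Cl8, and nothing else. The alkyne `[CH:9]#[C:6]CC#N` has its triple bond between C9 and C6; C9 bears one hydrogen, and C6 bears a methylene group, which carries a cyano group. The right side holds one molecule, `N#CC[C:6]1=[CH:9][C:2]1([Cl:1])[Cl:8]`, with a ring of three carbon atoms: C2, C6 and C9.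

Which bonds are new? C2-C9 forms and C2-C6 forms, so C2 ends up bonded to both alkyne carbons.

Which bonds are gone? No bond breaks as drawn. C9-C6, drawn triple on the left, is drawn double on the right.

Each reaction energy is taken between the separate, relaxed molecules of the two sides; all energies are electronic energies in the gas phase; the geometries come from B3LYP-D3(BJ)/def2-SVP and stay the same at both levels. From M06-2X/def2-TZVP to ωB97M-V/def2-TZVP this step's reaction energy goes from -69.9 kcal/mol to -67.2 kcal/mol; that is a shift of +2.7 kcal/mol. In this class, with 239 steps counted, the median shift is +2.7 kcal/mol, with eight of ten between +1.9 kcal/mol and +3.4 kcal/mol; this step, one of those counted, lies inside that span. As to a further step of the class, the reaction energy at ωB97M-V/def2-TZVP is estimated as the one at M06-2X/def2-TZVP plus 2.7 kcal/mol, allowing 0.8 kcal/mol, that span's farthest reach from its median; it is the shift's spread that the margin measures: how near either level comes to the true value is another matter. On this step -69.9 kcal/mol plus 2.7 kcal/mol gives -67.2 kcal/mol, which is the value computed at ωB97M-V/def2-TZVP to the tenth.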